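Exam question: for the step `Cl[C:1]([CH:5]=[CH2:2])=[CH2:3].FC[CH:4]=[O:6]>>FC[C@H:4]1[CH2:2][CH:5]=[C:1](Cl)[CH2:3][O:6]1`, how high is the barrier at each level of theory on offer, and how far does each level shift it from the value at the level of the optimisation?

In the diene `[CH2:2]=[CH:5][C:1](=[CH2:3])Cl`, chlorine sits on C1, an inner carbon of the chain. C1 carries the methylene end C3 through a double bond and is joined through a single bond to C5, which carries the second methylene end, C2. In the partner `[O:6]=[CH:4]CF`, C4 is the carbonyl carbon, double-bonded to O6, and the fluoromethyl group stands right next to it on C4.

The product `FC[C@H:4]1[CH2:2][CH:5]=[C:1](Cl)[CH2:3][O:6]1` is a six-membered ring with one oxygen in it. Reading the two sides against each other, C2-C4 forms and C3-O6 forms, and these are the two new bonds. C4-O6 drops to a single bond, C1-C3 drops to a single bond, C2-C5 drops to a single bond, and C5-C1 rises to a double bond. Chlorine stays on C1, and the fluoromethyl group stays on C4.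

The step drawn here, read from left to right, is a hetero-Diels-Alder reaction of a diene with a heterodienophile.

The saddle point and the minima on both sides were optimised at B3LYP-D3(BJ)/def2-SVP, and every further level here is a single point on those geometries. At the saddle point the reacting atoms form a ring of six atoms, and the arrangement is endo. How high does that saddle point lie, and what is the energy of the whole step?

Unless something else is named, barriers are counted from the separated molecules and given in electronic energy, in the gas phase, at B3LYP-D3(BJ)/def2-SVP.

The calculation finds a barrier of 17.6 kcal/mol above the separated molecules, in electronic energy at B3LYP-D3(BJ)/def2-SVP in the gas phase. For the whole step it yields a reaction energy that comes to -30.7 kcal/mol between the separate, relaxed molecules of the two sides, in electronic energy at B3LYP-D3(BJ)/def2-SVP in the gas phase.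

What do the single points make of the same structures? Take B3LYP/6-31G(d) next, the level that carries the same functional name as the optimisation. The saddle point now comes out with a barrier of 23.8 kcal/mol above the separated molecules, in electronic energy at B3LYP/6-31G(d)//B3LYP-D3(BJ)/def2-SVP in the gas phase. The step from reactants to product stands at a reaction energy that comes to -25.9 kcal/mol between the separate, relaxed molecules of the two sides, in electronic energy at B3LYP/6-31G(d)//B3LYP-D3(BJ)/def2-SVP in the gas phase. How large is the shift in the barrier? Going from B3LYP-D3(BJ)/def2-SVP to B3LYP/6-31G(d)//B3LYP-D3(BJ)/def2-SVP, in electronic energy in the gas phase, raises the barrier, counted from the separated molecules, by 6.2 kcal/mol.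

The remaining level is PBE0-D3(BJ)/def2-SVP, with a different functional name and the basis set of the optimisation. Here the saddle point has a barrier of 15.7 kcal/mol above the separated molecules, in electronic energy at PBE0-D3(BJ)/def2-SVP//B3LYP-D3(BJ)/def2-SVP in the gas phase. The whole step comes to a reaction energy that comes to -39.3 kcal/mol between the separate, relaxed molecules of the two sides, in electronic energy at PBE0-D3(BJ)/def2-SVP//B3LYP-D3(BJ)/def2-SVP in the gas phase. What is the shift this time? Going from B3LYP-D3(BJ)/def2-SVP to PBE0-D3(BJ)/def2-SVP//B3LYP-D3(BJ)/def2-SVP, in electronic energy in the gas phase, lowers the barrier, counted from the separated molecules, by 1.9 kcal/mol.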